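Notes on this one, reading the drawing: `Br[c:4]1nc[cH:7][n:2][n:8]1.CC(C)(C1CC1)[C:1]#[CH:5]>>CC(C)(C1CC1)[c:1]1[cH:7]cn[c:4](Br)[cH:5]1.[N:2]#[N:8]`. On the triazine, bromine sits on C4, whose ring neighbours are N8 and an unlabelled nitrogen; C7 carries a hydrogen and lies between N2 and an unlabelled ring carbon. On the alkyne, C5 is the terminal carbon with its hydrogen, and C1 carries a quaternary carbon with two methyl groups and a cyclopropyl ring. As drawn, from left to right, this step is a Diels-Alder reaction of a triazine or pyridazine with an alkyne in which dinitrogen leaves in the same kinetic step. From the saddle point the path followed at this level leads down to the aromatic ring and dinitrogen and passes the bicyclic adduct's geometry without stopping at a minimum. The triazine is a six-membered ring with three nitrogens. C4 and C7 stand opposite each other in it, with N8 and N2 along one side and the unlabelled nitrogen and carbon along the other. Two bonds form, C4-C5 and C7-C1, each joining a ring carbon to an alkyne carbon. Two bonds break, C4-N8 and N2-C7. That cuts N2 and N8 out of the ring, still joined to each other, and they leave as dinitrogen, with N8-N2 ending as its triple bond. C5-C1, the triple bond of the alkyne, ends as a bond of the new ring. That ring is a pyridine: C1 and C5 take the place of N2 and N8, and its one nitrogen is the unlabelled one. C4 now bears bromine, that nitrogen and C5, and C1 is bonded to C5, C7 and the quaternary carbon. Counted from the separated molecules: electronic energies, gas phase, geometries from B3LYP-D3(BJ)/def2-SVP throughout. This step's barrier is 31.9 kcal/mol at B3LYP/def2-SVP and 20.6 kcal/mol at B3LYP-D3(BJ)/def2-SVP: it moves by -11.3 kcal/mol. In its class the 296 steps computed alike have a median move of -10.0 kcal/mol; between -11.9 kcal/mol and -8.5 kcal/mol fall eight of ten moves: this step lies inside that span. For a next step computed alike, put the B3LYP-D3(BJ)/def2-SVP barrier at the B3LYP/def2-SVP barrier plus the class's median, allowance 1.9 kcal/mol: it held in eight of ten or more of these steps. By themselves this step's two barriers differ by 11.3 kcal/mol; the sum comes to 21.9 kcal/mol with the median, 1.3 kcal/mol away: within the allowance. The 296 steps counted include this step.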